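`Fc1ccccc1[C:2]#[N+:5][S-:8].FC(F)[C:9]#[CH:3]`

We look at the reacting atoms as drawn. C2 carries a fluorinated phenyl ring, with the fluorine on the ring carbon next to the point of attachment, and C2 is joined to N5, which carries S8. In the other molecule C9 carries the difluoromethyl group, and C3, at the alkyne's other end, carries a hydrogen. On the board the whole step is `Fc1ccccc1[C:2]#[N+:5][S-:8].FC(F)[C:9]#[CH:3]>>Fc1ccccc1-[c:2]1[n:5][s:8][cH:3][c:9]1C(F)F`. C2-C9 forms, and S8-C3 forms in the same step. The product is drawn with a five-membered ring. In that ring the fluorophenyl group and the difluoromethyl group stand on neighbouring carbons, C2 and C9.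

The step drawn here, read from left to right, is a 1,3-dipolar cycloaddition of a nitrile sulfide to an alkyne.

The saddle point and the minima on both sides were optimised at B3LYP-D3(BJ)/def2-SVP, and each further level we take up is a single point on those geometries. Two questions stand open. How high is the barrier on the level of the geometry itself? And how far do the barrier and the reaction energy differ from level to level?

What follows is electronic energy at B3LYP-D3(BJ)/def2-SVP in the gas phase wherever nothing else is named, with each barrier counted from the separated molecules.

We start at the geometry's own level, where the calculation finds a 3.9 kcal/mol barrier in electronic energy above the separated molecules at B3LYP-D3(BJ)/def2-SVP in the gas phase. The whole step comes to a reaction energy of -85.0 kcal/mol in electronic energy between the separate, relaxed molecules of the two sides at B3LYP-D3(BJ)/def2-SVP in the gas phase.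

Now we take the two levels that carry no dispersion term. The first of them gives an 11.8 kcal/mol barrier in electronic energy above the separated molecules at B3LYP/6-31G(d)//B3LYP-D3(BJ)/def2-SVP in the gas phase. For the step we write down a reaction energy of -77.4 kcal/mol in electronic energy between the separate, relaxed molecules of the two sides at B3LYP/6-31G(d)//B3LYP-D3(BJ)/def2-SVP in the gas phase. In electronic energy in the gas phase, the change from B3LYP-D3(BJ)/def2-SVP to B3LYP/6-31G(d)//B3LYP-D3(BJ)/def2-SVP raises the barrier, counted from the separated molecules, by 7.9 kcal/mol.

The second, with another basis set, brings an 11.6 kcal/mol barrier in electronic energy above the separated molecules at B3LYP/def2-SVP//B3LYP-D3(BJ)/def2-SVP in the gas phase. Beside it on the board goes a reaction energy of -76.7 kcal/mol in electronic energy between the separate, relaxed molecules of the two sides at B3LYP/def2-SVP//B3LYP-D3(BJ)/def2-SVP in the gas phase.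

What does the dispersion term itself do to the barrier? At B3LYP-D3(BJ)/def2-SVP, in electronic energy, the D3(BJ) dispersion term lowers the barrier, counted from the separated molecules, by 7.7 kcal/mol.

Next we keep the dispersion term and change the basis set, and the calculation arrives at a 7.5 kcal/mol barrier in electronic energy above the separated molecules at B3LYP-D3(BJ)/def2-TZVP//B3LYP-D3(BJ)/def2-SVP in the gas phase. The step as a whole stands at a reaction energy of -80.7 kcal/mol in electronic energy between the separate, relaxed molecules of the two sides at B3LYP-D3(BJ)/def2-TZVP//B3LYP-D3(BJ)/def2-SVP in the gas phase. In electronic energy in the gas phase, the change from B3LYP-D3(BJ)/def2-SVP to B3LYP-D3(BJ)/def2-TZVP//B3LYP-D3(BJ)/def2-SVP raises the barrier, counted from the separated molecules, by 3.6 kcal/mol.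

On that basis set we turn to another functional, which yields a 6.8 kcal/mol barrier in electronic energy above the separated molecules at PBE0-D3(BJ)/def2-TZVP//B3LYP-D3(BJ)/def2-SVP in the gas phase. Under it we note a reaction energy of -93.0 kcal/mol in electronic energy between the separate, relaxed molecules of the two sides at PBE0-D3(BJ)/def2-TZVP//B3LYP-D3(BJ)/def2-SVP in the gas phase. In electronic energy in the gas phase, the change from B3LYP-D3(BJ)/def2-SVP to PBE0-D3(BJ)/def2-TZVP//B3LYP-D3(BJ)/def2-SVP raises the barrier, counted from the separated molecules, by 3.0 kcal/mol.

One level remains, and it brings a 7.6 kcal/mol barrier in electronic energy above the separated molecules at ωB97X-D/def2-SVP//B3LYP-D3(BJ)/def2-SVP in the gas phase. Its entry for the step is a reaction energy of -91.6 kcal/mol in electronic energy between the separate, relaxed molecules of the two sides at ωB97X-D/def2-SVP//B3LYP-D3(BJ)/def2-SVP in the gas phase. In electronic energy in the gas phase, the change from B3LYP-D3(BJ)/def2-SVP to ωB97X-D/def2-SVP//B3LYP-D3(BJ)/def2-SVP raises the barrier, counted from the separated molecules, by 3.8 kcal/mol.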